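`CC(C)(C)[N:4]=[N+:1]=[N-:8].C1[CH:7]=[CH:3]1`

Two bonds have to be made here: N4-C7 forms and N8-C3 forms. In the same step, N4-N1 drops to a single bond and C7-C3 drops to a single bond. The whole reaction as drawn, with labels on the reacting atoms: `CC(C)(C)[N:4]=[N+:1]=[N-:8].C1[CH:7]=[CH:3]1>>CC(C)(C)[N:4]1[N:1]=[N:8][C@@H:3]2C[C@H:7]12`.

One partner is tert-butyl azide, `CC(C)(C)[N:4]=[N+:1]=[N-:8]`. Its three nitrogens make an open chain, N4, N1, N8, drawn with double bonds on both sides of the central atom N1. N1 carries the formal plus charge and the terminal atom N8 the formal minus charge. N8 has no substituent. N4 is the nitrogen bonded to the tert-butyl group, so a quaternary carbon with three methyl groups stands directly on one of the reacting atoms.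

The other partner is cyclopropene, `C1[CH:7]=[CH:3]1`, a ring of three carbons. C7 and C3 are the two doubly bonded carbons, each with one hydrogen and no other substituent. The third ring carbon is a methylene group bonded to both of them, so it stands next to both reacting carbons.

At the transition state, N4, N1, N8, C3 and C7 make up a ring of five atoms.

The product, `CC(C)(C)[N:4]1[N:1]=[N:8][C@@H:3]2C[C@@H:7]21`, is bicyclic and carries no formal charges. Its five-membered ring runs N4, N1, N8, C3, C7, and its three-membered ring is made of C3, C7 and the methylene carbon, so the two rings share C3 and C7. The tert-butyl group stays on N4, which is now bonded to three atoms: the quaternary carbon, N1 and C7. N1 and N8 are joined by a double bond in the ring. C3 and C7 each keep their hydrogen, and the methylene group stays between them.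

A card of this reaction's class is counted over 52 reactions that we have computed ourselves, each with a path that joins its two ends; each is, as drawn, a 1,3-dipolar cycloaddition of an azide to an alkene; all of them pair an azide with a cyclopropene. A barrier counts from the separated molecules; all energies are electronic, at ωB97M-V/def2-TZVP//B3LYP-D3(BJ)/def2-SVP in the gas phase. The card's barriers have a median of 14.8 kcal/mol; eight of ten lie between 13.7 kcal/mol and 15.8 kcal/mol. With each member left out in turn, the median of the others misses its barrier by 0.9 kcal/mol on the mean and comes within two kcal/mol for 90% of them. Left out in its turn, this reaction is given 14.8 kcal/mol. Calculated, the barrier is 14.6 kcal/mol. Against the card's middle eight tenths this barrier lies inside the span. At 0.2 kcal/mol too high, the estimate's miss is smaller than the card's mean error of 0.9 kcal/mol. At the saddle point, N4-C7 measures 2.21 Å to 2.31 Å in eight of ten of the card's reactions, 2.25 Å by the card's estimate and 2.23 Å in the calculation; N8-C3 measures 2.19 Å to 2.26 Å in eight of ten of the card's reactions, 2.23 Å by the card's estimate and 2.23 Å in the calculation. As judged by how far its bonds have changed, the saddle point is early.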